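We start at the reactant end of the path, with the whole step up on the board: `c1ccc(-[c:3]2cc[c:7]([O:9][CH2:11][CH:4]=[CH2:6])[cH:8][cH:10]2)nc1>>C1=C[C:3](c2ccccn2)=[CH:10][C@H:8]([CH2:6][CH:4]=[CH2:11])[C:7]1=[O:9]`. Let us take the left-hand structure slowly. We have a six-membered carbon ring with a pyridyl group on C3 and an ether oxygen, O9, on C7. Going around the ring from C7 we meet C8, then C10, then C3. From O9 the allyl chain runs to C11, then C4, and ends at the methylene carbon C6. On the right-hand side, C6 sits on C8, C8 carries a hydrogen, and O9 is a carbonyl oxygen on C7.

The step drawn here, read from left to right, is a Claisen-type [3,3]-sigmatropic rearrangement of an allyl vinyl or allyl aryl ether, sulfide or amine.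

So we can name what the drawing demands. C8-C6 forms and O9-C11 breaks. C7-O9 rises to a double bond, C11-C4 rises to a double bond, and C4-C6 drops to a single bond. In the ring, C8-C7 and C8-C10 drop to single bonds, and C10-C3 rises to a double bond. We will keep our eyes on C8-C6 and O9-C11.

First, our footing: unless something else is named, barriers are counted from the minimum at the reactant end of the path and given in electronic energy, in the gas phase, at B3LYP-D3(BJ)/def2-SVP. Bond orders are Wiberg bond orders in the IAO basis.

Where does the transition state lie? The transition state comes at 55% of the stretch of the path in which the bonds change. Is that early, central or late? Early or late is judged here by the bond orders: on average the two forming and breaking bonds have come 55% of their way at the transition state (early under 40%, late over 60%), which makes it central; the place on the way, in per cent of the stretch, is a second measure.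

The atoms to watch there are C8, C6, O9 and C11. At 55% of the stretch of the path in which the bonds change, the electronic energy at B3LYP-D3(BJ)/def2-SVP in the gas phase is 37.3 kcal/mol above the minimum at the reactant end of the path, with C8-C6 at 2.28 Å (bond order 0.33), O9-C11 at 2.23 Å (0.23).

How high is the climb? The calculation gives a 37.3 kcal/mol barrier at B3LYP-D3(BJ)/def2-SVP in the gas phase, in electronic energy, above the minimum at the reactant end of the path. Beside it stands a 44.3 kcal/mol barrier at ωB97M-V/def2-TZVP//B3LYP-D3(BJ)/def2-SVP in the gas phase, in electronic energy, above the minimum at the reactant end of the path.

At the transition state, O9, C11, C4, C6, C8 and C7 form a ring, and these six atoms lie roughly as in the boat form of cyclohexane.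

Do C8-C6 and O9-C11 change together or one after the other? Along the path O9-C11 changes before C8-C6. How far along the stretch does each bond reach the midpoint of its change? O9-C11 has made half of its change by 35% of the stretch of the path in which the bonds change, and C8-C6 has made half of its change by 66% of that stretch. The path has a single stage.

We turn once more to C8 and O9. At 97% of the stretch of the path in which the bonds change, the electronic energy at B3LYP-D3(BJ)/def2-SVP in the gas phase is 24.7 kcal/mol above the minimum at the reactant end of the path, with C8-C6 at 1.70 Å (bond order 0.84), O9-C11 at 2.57 Å (0.03). The point at 97% of that stretch is not the path's end: its energy stands 12.0 kcal/mol above the minimum at the product end of the path. The step carries a reaction energy of 12.7 kcal/mol at B3LYP-D3(BJ)/def2-SVP in the gas phase, in electronic energy, between the minima at the two ends of the path.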